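`C[c:2]1[n:8][n:1][cH:10][n:5][n:3]1.[CH:4]#[CH:9]`

The one change between the two reactions is the group on C4 of the alkyne partner: a hydrogen atom in the hydrogen member, a bromine atom in the bromo member. The hydrogen member is drawn as `C[c:2]1[n:8][n:1][cH:10][n:5][n:3]1.[CH:4]#[CH:9]>>C[C@@:2]12[N:8]=[N:1][C@@H:10]([N:5]=[N:3]1)[CH:9]=[CH:4]2`, and the bromo member as `C[c:2]1[n:8][n:1][cH:10][n:5][n:3]1.Br[C:4]#[CH:9]>>C[C@:2]12[N:8]=[N:1][C@H:10]([N:5]=[N:3]1)[CH:9]=[C:4]2Br`. In both, the ring partner `C[c:2]1[n:8][n:1][cH:10][n:5][n:3]1` bears a methyl group on C2 and a hydrogen atom on C10, and the alkyne adds across these two ring carbons: C2-C4 forms and C10-C9 forms. The bromine therefore stands directly on an atom that gains a bond, while C9, at the other end of the alkyne, keeps its hydrogen atom in both members.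

Three questions are open. What does the bromine do to the barrier? Does the forming bond at its own carbon respond at the transition state? Does the forming bond at the other end of the alkyne respond too?

For the energies, unless the sentence names something else, read every energy as electronic energy at ωB97M-V/def2-TZVP on geometries from B3LYP-D3(BJ)/def2-SVP in the gas phase and every barrier as measured from the separated molecules. The calculation finds that from the hydrogen member to the bromo member the barrier in electronic energy above the separated molecules at ωB97M-V/def2-TZVP//B3LYP-D3(BJ)/def2-SVP in the gas phase goes up by 2.2 kcal/mol, from 17.9 kcal/mol to 20.1 kcal/mol.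

Each member passes through a transition state, and the structures there come next. In what follows, by bond order is meant the Wiberg bond order in the IAO basis, at B3LYP-D3(BJ)/def2-SVP. For the two members, the transition state is early in both members.

C2-C4 forms at the carbon carrying the change. C2-C4 at the transition state of the bromo member, 2.37 Å, is longer than that bond at the transition state of the hydrogen member, 2.20 Å. In terms of bond order, the share of its change in bond order that C2-C4 has made at the transition state of the hydrogen member, 30%, is larger than that at the transition state of the bromo member, 24%.

Attention then turns to C10-C9, which joins two carbons that each bear a hydrogen atom in both members. C10-C9 at the transition state of the bromo member, 2.10 Å, is shorter than that bond at the transition state of the hydrogen member, 2.16 Å. For the same bond, the share of its change in bond order that C10-C9 has made at the transition state of the hydrogen member, 31%, and that at the transition state of the bromo member, 33%, are about the same.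

How do the two bonds stand against each other within one structure? In the optimised geometry, C2-C4 at the transition state of the hydrogen member, 2.20 Å, is longer than C10-C9, 2.16 Å, and C10-C9 and C2-C4 are about equally far along at the transition state of the hydrogen member. For the other member, C10-C9 at the transition state of the bromo member, 2.10 Å, is shorter than C2-C4, 2.37 Å.

The step ends at the bridged adducts `C[C@:2]12[CH:4]=[CH:9][C@H:10]([N:5]=[N:3]1)[N:1]=[N:8]2` and `C[C@:2]12[N:3]=[N:5][C@H:10]([CH:9]=[C:4]1Br)[N:1]=[N:8]2`, in which C2 and C10 are joined through the two former alkyne carbons. Setting these two ends side by side, the reaction energy in electronic energy between the separate, relaxed molecules of the two sides at ωB97M-V/def2-TZVP//B3LYP-D3(BJ)/def2-SVP in the gas phase for the hydrogen member, -40.6 kcal/mol, is higher than that for the bromo member, -44.7 kcal/mol.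

Does the barrier go along with the C2-C4 distance at the transition state?

In this pair the lower barrier in electronic energy above the separated molecules at ωB97M-V/def2-TZVP//B3LYP-D3(BJ)/def2-SVP in the gas phase goes with the shorter C2-C4 distance at the transition state.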